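I start at the reactant end, with two separate molecules and nothing yet changed. One partner is `C/[N+:2]([CH2-:8])=[CH:7]/C#N`. In it N2 carries the positive formal charge, a methyl group and two carbon neighbours. C8 is a methylene end with the negative formal charge. C7 is the carbon drawn with a double bond to N2, and it bears a cyano group. The other partner is `C/[CH:5]=[CH:3]/C#N`. It is an alkene. C5 bears a methyl group and C3 bears a cyano group.

Now the product, `C[N:2]1[CH2:8][C@H:3](C#N)[C@@H:5](C)[C@H:7]1C#N`. I trace its ring: N2, C8, C3, C5, C7, and back to N2. That is a five-membered ring. So I can read off what has to happen. C7-C5 forms. C8-C3 forms. C5-C3 drops to a single bond, and so does N2-C7. The cyano groups and the methyl groups stay where they were. The shape of the transition state in the calculation is endo, and I take that as given.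

I write down my questions and leave them open. Do the two new bonds change together or one after the other? Where on the path does the transition state lie? How high is the barrier?

Two conventions, then I walk. For the bonds, bond orders are Wiberg bond orders in the IAO basis. For the energies, unless something else is named, an energy here is an electronic energy at B3LYP-D3(BJ)/def2-SVP in the gas phase, and a barrier is counted from the complex of the two partners.

I look at the two pairs of carbon atoms that are to be joined, C7 with C5 and C8 with C3. In the calculation, 3% into the stretch of the path in which the bonds change, the electronic energy at B3LYP-D3(BJ)/def2-SVP in the gas phase stands at 2.8 kcal/mol above the complex of the two partners; C7-C5 is 2.89 Å long (bond order 0.07), C8-C3 is 2.87 Å long (0.05). I note both distances and both bond orders and move on.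

Next I want the top of the path. Where is it? The computed path says that the transition state lies at 45% of the stretch of the path in which the bonds change. How high is it? The climb along this path comes out as a barrier of 7.7 kcal/mol in electronic energy above the complex of the two partners at B3LYP-D3(BJ)/def2-SVP in the gas phase. On the same geometries, a second energy evaluation gives a barrier of 8.2 kcal/mol in electronic energy above the complex of the two partners at ωB97M-V/def2-TZVP//B3LYP-D3(BJ)/def2-SVP in the gas phase.

Now I go past the top, toward the ring. The same two pairs of carbon atoms are what I watch, and the energy beside them. On the product side, 74% into the stretch of the path in which the bonds change, the electronic energy at B3LYP-D3(BJ)/def2-SVP in the gas phase stands at 4.8 kcal/mol below the complex of the two partners; C7-C5 is 2.00 Å long (bond order 0.69), C8-C3 is 1.99 Å long (0.68).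

One question is still open, the order of the two new bonds. I do not judge it from the distances myself. I take the answer of the calculation for the whole path: along the path C7-C5 and C8-C3 change together.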